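What changes in `C[C:5]#[CH:6].c1coc(O[BH:2]Oc2ccco2)c1>>C[C:5](=[CH2:6])[B:2](Oc1ccco1)Oc1ccco1`, and how closely can I estimate the barrier of a step like this one?

Start with the bonds: C5-B2 and C6-H2 have to be made, and B2-H2 has to be broken. As drawn, from left to right, this step is a hydroboration of an alkyne by a free monomeric borane, boron and hydrogen adding to one side over four centres. The four reacting atoms come from two molecules: C5 and C6 from the alkyne, B2 and H2 from the borane.

Take the alkyne next. It is propyne, `[CH:6]#[C:5]C`, a chain of three carbons. C5 is the inner alkyne carbon and carries the methyl group. C6 is the terminal alkyne carbon and carries one hydrogen of its own. C5-C6 is drawn as a triple bond.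

Now the borane, `[BH:2](Oc1ccco1)Oc1ccco1`. Its boron, B2, has three neighbours as drawn: the hydrogen H2 and two oxygen atoms. Each of these oxygens links B2 to a furan ring, a five-membered ring with one ring oxygen, and is bound to the ring carbon next to that ring oxygen. The two furyloxy groups on B2 are identical as drawn, and neither molecule carries a formal charge.

The product, `[CH2:6]=[C:5](C)[B:2](Oc1ccco1)Oc1ccco1`, has C5-B2 and C6-H2 as its new bonds, and C5-C6 is drawn there as a double bond. C5 now bears the methyl group and B2, along with its double bond to C6. C6 is a methylene end, with the former H2 beside its own hydrogen.

B3LYP-D3(BJ)/def2-SVP for energies, geometries and harmonic frequencies alike, ideal gases at 298.15 K and 1 atm each; in this class two molecules meet at the saddle point, and barriers count from the separated molecules. A free energy of activation holds more than the electronic barrier: the changes in zero-point energy and thermal enthalpy, and the entropy change times minus the temperature. This step's correction, +11.6 kcal/mol, is the barrier in free energy, 32.1 kcal/mol, less the electronic barrier, 20.5 kcal/mol. Two molecules become one unit at the saddle point, so free motion turns into vibration: the entropy term alone comes to +11.7 kcal/mol. Four in five of 126 counted steps of the class show a correction from +11.2 kcal/mol to +14.2 kcal/mol, median +12.8 kcal/mol; this step's correction lies inside that range. An estimate for a further step of the class: its electronic barrier and 12.8 kcal/mol on top, give or take 1.6 kcal/mol; at least four counted steps in five bear that out. Tried on this step: 20.5 kcal/mol and 12.8 kcal/mol add up to 33.3 kcal/mol; the calculation gives 32.1 kcal/mol: 1.2 kcal/mol off, inside the margin.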